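Let us put the reaction on the board and take our time with it: `C[S:9]C.C[CH2:6][S+:8](C)C>>C[S+:9](C)[CH2:6]C.C[S:8]C`. We begin with what the drawing gives us. On the left stand two partners. In one of them, S9 is a neutral sulfur that carries two methyl groups. In the other, S8 carries the positive charge and three carbon groups: two methyl groups and an ethyl group. C6 is the methylene carbon of that ethyl group, the atom joined to S8, and its other carbon neighbour is a methyl group. On the right we find the same set of groups with the roles of the two sulfur atoms swapped. S9 now bears the positive charge, its two methyl groups and the ethyl group through C6, while S8 is neutral with its two methyl groups. So C6 is the one carbon that changes its sulfur partner, and the methyl groups on each sulfur stay where they are. S9-C6 forms and C6-S8 breaks. Apart from the labels, the two sides of the arrow show the same two structures. As drawn, from left to right, this step is a bimolecular transfer of an alkyl group from an onium salt to a sulfide.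

Our attention stays on C6 and its two sulfur contacts, and we fix our terms now. Charges are IAO charges and bond orders are Wiberg bond orders in the IAO basis. What follows is electronic energy at B3LYP-D3(BJ)/ma-def2-SVP (with p functions on hydrogen) in a conductor-like polarizable continuum model of acetonitrile wherever nothing else is named, with each barrier counted from the complex of the two partners; the geometries were optimised in that medium too.

Where does the transition state lie? The transition state lies at 50% of the stretch of the path in which the bonds change. At that point we look at C6 and its distances to S9 and to S8. 50% into the stretch of the path in which the bonds change, the electronic energy at B3LYP-D3(BJ)/ma-def2-SVP (with p functions on hydrogen) in a conductor-like polarizable continuum model of acetonitrile stands at 23.9 kcal/mol above the complex of the two partners; S9-C6 is 2.49 Å long (bond order 0.41), C6-S8 is 2.49 Å long (0.39). How high is the barrier? The climb comes out as a barrier in electronic energy above the complex of the two partners at B3LYP-D3(BJ)/ma-def2-SVP (with p functions on hydrogen) in a conductor-like polarizable continuum model of acetonitrile that comes to 23.9 kcal/mol. Beside it stands a barrier in electronic energy above the complex of the two partners at ωB97M-V/def2-TZVP//B3LYP-D3(BJ)/ma-def2-SVP (with p functions on hydrogen) in a conductor-like polarizable continuum model of acetonitrile that comes to 30.4 kcal/mol. How far along the change in bond order does the transition state stand? The two forming and breaking bonds have made 51% of their change in bond order at the transition state, on average: by that measure (under 40% early, over 60% late) it is central; where it lies on the way, in per cent of the stretch, is another measure. The path runs in one stage.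

Further on, we keep our eyes on S8 and S9 at C6. 97% into the stretch of the path in which the bonds change, the electronic energy at B3LYP-D3(BJ)/ma-def2-SVP (with p functions on hydrogen) in a conductor-like polarizable continuum model of acetonitrile stands at 10.3 kcal/mol above the complex of the two partners; S9-C6 is 2.00 Å long (bond order 0.87), C6-S8 is 2.94 Å long (0.04). At 97% of that stretch the path is not yet at its end: the energy there lies 11.2 kcal/mol above the minimum at the product end of the path. The step has a reaction energy in electronic energy between the minima at the two ends of the path at B3LYP-D3(BJ)/ma-def2-SVP (with p functions on hydrogen) in a conductor-like polarizable continuum model of acetonitrile that comes to -0.9 kcal/mol.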